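The forecaster could see the two structures, the bonds that change, the level and the medium; it could see no computed number at all. The reaction as drawn is `C=[C:6](C)[O:7]O.[H]/N=[CH:3]\N>>[H]/N=[C:3](\N)[C:6](=C)C.O[OH:7]`. Here partner A is `[H]/N=[CH:3]\N`, which bears H3 and C3, and partner B is `C=[C:6](C)[O:7]O`, which bears C6 and O7. C3 carries two nitrogen atoms and H3. C6 carries a methylene end, a methyl group and O7, and O7 is joined to a second oxygen. So H3 leaves C3 for O7, and C6 leaves O7 for C3. C6-C3 and O7-H3 form, C3-H3 and C6-O7 break, and the reacting atoms make a ring of four atoms at the transition state.

From these structures the forecaster reasoned that a tight ring of four atoms would overlap poorly. It reasoned that the two nitrogens on C3 should help a little, and that the strength of the C3-H3 bond should add to the cost of the step. The forecaster pictured H3 roughly midway in its transfer. C3-H3 was expected to be stretched, and O7-H3 should still be elongated. The forecaster reasoned that the energy released should pull the saddle point earlier, but that the ring of four atoms would pull it toward the middle. It concluded that the transition state would be central.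

Now the calculated saddle point. The optimised structure has a single imaginary frequency of 1476i cm-1, and the path has a single stage. Looking at that mode, of the stretching of the four forming and breaking bonds in the imaginary mode, C3-H3 makes up 47%, and of the stretching of the four forming and breaking bonds in the imaginary mode, O7-H3 makes up 52%. For the heavy atoms, of the stretching of the four forming and breaking bonds in the imaginary mode, C6-C3 makes up 1%, and of the stretching of the four forming and breaking bonds in the imaginary mode, C6-O7 makes up 1%. Along the path C3-H3 and O7-H3 change together.

On the carbon side of the hydrogen, the calculation has C3-H3 measuring 1.10 Å at the reactant end of the path, then C3-H3 measuring 1.29 Å at the transition state. The forecast of 1.38 Å for C3-H3 is 0.09 Å longer than the calculated value and counts as a hit. The oxygen side comes out with O7-H3 measuring 0.98 Å at the product end of the path and O7-H3 measuring 1.39 Å at the transition state. The forecast of 1.22 Å for O7-H3 is 0.17 Å shorter than the calculated value. The other pair of bonds in the ring comes next, with C6-O7 measuring 1.38 Å at the reactant end of the path and C6-O7 measuring 2.07 Å at the transition state. For the new carbon-carbon link, the optimised structure has C6-C3 measuring 2.12 Å and C6-C3 measuring 1.50 Å at the product end of the path.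

How far each bond has come needs a scale, and here the charges are IAO charges and the bond orders are of Wiberg's kind, in the IAO basis, at B3LYP-D3(BJ)/def2-SVP. C3-H3 has covered 51% of the way to its product bond order at the transition state, and C6-O7 has covered 69% of the way to its product bond order. C6-C3 has covered 29% of the way to its product bond order, and O7-H3 has covered 29% of the way to its product bond order. The four forming and breaking bonds have made 44% of their change in bond order on average, with a synchronicity of 0.77 at the transition state. The blind forecast that the transition state would be central holds: the transition state is central.

Charge is the next thing to read. The oxygen that takes H3 has a charge of -0.18 e on O7 at the reactant end of the path and a charge of -0.40 e on O7 at the transition state. Between the two molecules, partner A has given up 0.20 e of charge at the transition state, and partner B has taken up 0.20 e of charge at the transition state. The orbitals of the two partners give one further comparison: the gap from the HOMO of partner A to the LUMO of partner B at B3LYP-D3(BJ)/def2-SVP, 7.0 eV, is smaller than the gap from the HOMO of partner B to the LUMO of partner A at B3LYP-D3(BJ)/def2-SVP, 7.4 eV.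

That leaves the cost in energy. For all that comes now, the level is M06-2X/def2-TZVP//B3LYP-D3(BJ)/def2-SVP in the gas phase and the energies are given in electronic energy, unless something else is named; a barrier is counted from the complex of the two partners. Pulling each partner into its distorted shape has a price, and the electronic distortion energy of partner B at B3LYP-D3(BJ)/def2-SVP in the gas phase, 65.9 kcal/mol, is larger than that of partner A, 14.0 kcal/mol. Once distorted, the partners meet with an electronic interaction energy of 0.8 kcal/mol between the two distorted partners at the transition state at B3LYP-D3(BJ)/def2-SVP in the gas phase. For the height of the pass, the barrier in electronic energy above the complex of the two partners in the gas phase, always with the saddle point and the minima on both sides as optimised at B3LYP-D3(BJ)/def2-SVP, comes to 89.7 kcal/mol at B3LYP-D3(BJ)/def2-SVP, 95.7 kcal/mol at ωB97M-V/def2-TZVP and 97.4 kcal/mol at M06-2X/def2-TZVP. The blind forecast of 47.0 kcal/mol for the barrier in electronic energy above the complex of the two partners at M06-2X/def2-TZVP//B3LYP-D3(BJ)/def2-SVP in the gas phase lies 50.4 kcal/mol under the calculated value.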